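Given the step `c1cc(c(OC[CH:8]=[CH2:5])[c:7]c1CC(=O)N)Nc1c2c(c(nn1)-c1c(cccc1)OC)CCC2>>c1ccc(c(OC)c1)-c1c2c(CCC2)c(nn1)Nc1c2[c:7](c(cc1)CC(=O)N)[C@@H:8](CO2)[CH2:5]`, how high is the barrier to forming the C8-C7 bond? As drawn, the step is an attack of an aryl radical on an allyl group that makes a five-membered ring. C7 is a carbon of the benzene ring and carries no hydrogen as drawn. One of its ring neighbours bears the ether oxygen of the allyl group, and the other bears the side chain that ends in a primary amide. From the ether oxygen, a methylene group leads to C8, which is double-bonded to the terminal carbon C5. The drawn structures call for one new bond, C8-C7, and no bond breaks. C5-C8 turns into a single bond, and in the product C5 carries the radical. The product also holds a new five-membered ring, made up of two carbons of the benzene ring, the ether oxygen, its methylene carbon and the former inner alkene carbon. How close must the two bonding carbons come at the saddle point, and how far has the alkene bond changed there? The forming bond shows C8-C7 measuring 2.36 Å at the saddle, against a C8-C7 distance of 1.53 Å at the path's product end. The alkene bond shows C5-C8 at 1.32 Å at the path's start, then a C5-C8 distance of 1.34 Å at the transition state and a C5-C8 distance of 1.48 Å at the product end. What remains is the energy. In what follows, the zero is the path's first minimum, with gas-phase electronic energy. The source of both energies and geometries is OrbMol v2 (a neural network potential). How high is the climb to this transition state? The calculation shows a 2.2 kcal/mol barrier. And where does the step finish? The ring closure comes out with a -34.5 kcal/mol reaction energy, from start to end of the path. One initial conformer underlies the barrier. The potential imitates ωB97M-V with def2-TZVPD.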